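Notes to self on the allyl shift in `CN(C)c1c[cH:1][cH:7][cH:2][c:11]1[O:8][CH2:6][CH:4]=[CH2:5]`. What sits where, read off the drawing: O8 hangs on ring carbon C11 and carries the allyl chain C6, C4, C5, with C6 as the methylene on oxygen and C5 as the terminal methylene. C2 is the ring carbon next to C11 on one side and still carries its hydrogen. On the other side of C11 sits the carbon with the dimethylamino group. C7 and C1 continue round the ring from C2.

The product is `CN(C)C1=C[CH:1]=[CH:7][C@H:2]([CH2:5][CH:4]=[CH2:6])[C:11]1=[O:8]`. The new bond is C2-C5. O8-C6 breaks. C11-O8 rises to a double bond, and C6-C4 rises to a double bond too. C4-C5 drops to a single bond. The allyl chain therefore ends up turned round, attached through the end that used to be free, and C2 becomes a stereocentre that keeps its hydrogen. Six of the labelled atoms make up the ring at the transition state, and its shape is boat.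

Before any numbers, the expectations. The forecaster reasoned that the boat arrangement should cost extra compared with the alternative shape, so the barrier was expected to come out high for a rearrangement of this type. The forecaster thought the dimethylamino group might ease the departure of the allyl fragment from oxygen somewhat, but expected that this would change the picture only slightly. On the sequence, the forecaster argued that the ring should resist taking on the new carbon-carbon bond until its ring bonding was already partly disturbed, whereas the carbon-oxygen bond was expected to be weak at an allylic carbon. The oxygen should also be helped by growing phenoxide-like character, in the forecaster's view. The forecaster judged that the dienone should lie above the ether in energy, so the saddle would not come early, and it reasoned that the stretched geometry should keep it from looking like the product. No intermediate was expected, only a single pass over one saddle.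

Conventions for what comes next: energies are given in electronic energy at B3LYP-D3(BJ)/def2-SVP in the gas phase, unless something else is named, and a barrier is counted from the minimum at the reactant end of the path; by bond order is meant the Wiberg bond order in the IAO basis.

Now walk the path from the ether end, watching the two bonds at the ends of the allyl chain. Near the start, at 4% of the stretch of the path in which the bonds change the electronic energy at B3LYP-D3(BJ)/def2-SVP in the gas phase is 15.5 kcal/mol above the minimum at the reactant end of the path, with C2-C5 at 2.77 Å (bond order 0.02), O8-C6 at 1.56 Å (0.83). Where is the top? The transition state lies at 50% of the stretch of the path in which the bonds change. For the position of the saddle, the blind forecast that the transition state would be central holds: judged by how far the bond changes have come, the transition state is central. The climb from the ether minimum gives a barrier in electronic energy above the minimum at the reactant end of the path at B3LYP-D3(BJ)/def2-SVP in the gas phase that comes to 32.4 kcal/mol. A single point on the same geometry gives a barrier in electronic energy above the minimum at the reactant end of the path at ωB97M-V/def2-TZVP//B3LYP-D3(BJ)/def2-SVP in the gas phase that comes to 42.5 kcal/mol. On the height: the blind forecast of 37.0 kcal/mol for the barrier in electronic energy above the minimum at the reactant end of the path at B3LYP-D3(BJ)/def2-SVP in the gas phase came out 4.6 kcal/mol too high.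

Next thing to check is how the two end bonds are timed. O8-C6 is half changed at 31% of the stretch of the path in which the bonds change, and C2-C5 is half changed at 69% of that stretch. The blind forecast that O8-C6 would change before C2-C5 along the path holds: along the path O8-C6 changes before C2-C5.

Then turn to the dienone end of the path and look at the ends of the allyl chain again: at 99% of the stretch of the path in which the bonds change the electronic energy at B3LYP-D3(BJ)/def2-SVP in the gas phase is 16.5 kcal/mol above the minimum at the reactant end of the path, with C2-C5 at 1.69 Å (bond order 0.86), O8-C6 at 2.65 Å (0.02). As to the number of stages, the blind forecast that the path would run in one stage holds: the path runs in one stage.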